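Start at the reactant end of the path, where no bond has started to change yet. The step as drawn: `C/[C:5](C1CC1)=[S+:8]\[O-:2].CC(=O)[C:7]#[CH:6]>>CC(=O)[C:7]1=[CH:6][C@@:5](C)(C2CC2)[S:8][O:2]1`. The step drawn here, read from left to right, is a 1,3-dipolar cycloaddition of a sulfine (a thiocarbonyl oxide) to an alkyne.

Notes to self on who is who. The left-hand molecule is the sulfine `C/[C:5](=[S+:8]\[O-:2])C1CC1`, and its reacting part is a chain of three atoms: C5, S8 and O2. C5 is doubly bonded to S8, S8 is singly bonded to O2, and the formal charges sit on that chain, plus on S8 and minus on O2. The right-hand molecule is the alkyne `[CH:6]#[C:7]C(C)=O`, with its triple bond between C6 and C7. It is a terminal alkyne: C6 carries one hydrogen, and C7 carries an acetyl group.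

Now what sits at the reacting atoms. C5 has no hydrogen; it bears a methyl group and a cyclopropyl group, and the three-membered ring of that group is attached directly to C5. The carbonyl carbon of the acetyl group is attached directly to C7. The two ends of the alkyne therefore differ as drawn, a hydrogen end and an acetyl end. The pairing in the drawing is C5 with the hydrogen end, C6, and O2 with the acetyl end, C7.

The bond changes, read off the two sides. Two bonds form: C5-C6 and O2-C7. C5-S8 drops to a single bond, and C6-C7 drops to a double bond. S8-O2 is drawn as a single bond on both sides. The product is `CC(=O)[C:7]1=[CH:6][C@@:5](C)(C2CC2)[S:8][O:2]1`, with a five-membered ring made of O2, S8, C5, C6 and C7, and both formal charges are gone from the drawing. C5 now holds four different neighbours: the methyl group, the cyclopropyl group, S8 and C6. It is drawn as a stereocentre. C7 holds O2 and the acetyl group and is doubly bonded to C6, which keeps its hydrogen. The cyclopropyl ring and the acetyl group stand intact on the product side.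

At the saddle point the reacting atoms form a ring of five atoms. How far have C5-C6 and O2-C7 come there, and where does that stand among steps of this class?

At B3LYP-D3(BJ)/def2-SVP in the gas phase: electronic energies, counted from the complex of the two partners; a bond's progress is the share made of its change in Wiberg bond order between the path's two ends. 21.2 kcal/mol up to the saddle point, -52.8 kcal/mol from end to end of the path. The saddle point has C5-C6 at 2.11 Å (bond order 0.39) and O2-C7 at 2.28 Å (bond order 0.23). 30%: so far, on the mean, the two forming bonds have come at the saddle point; over 405 steps of the class, computed alike, the median is 30%, and the middle eight tenths run from 28% to 31%: this step lies at that median. Halved at the median of their reaction energies, -57.5 kcal/mol, these steps show a median of 29% at the saddle points of the more downhill half and of 30% in the other half: within a point of each other: in this class the two halves do not part; this step is of the less downhill half. Its class beside two others computed alike, in the order of their median reaction energies; each gives that median and the median of how far the bonds have come at the saddle points: this step's own class, 405 steps: -57.5 kcal/mol, 30%; 37 steps of the kind a transfer of two hydrogens from formic acid to an imine, drawn as one step: -17.3 kcal/mol, 50%; 158 steps of the kind a loss of carbon monoxide from a furan-2,3-dione to an alpha-oxoketene: +18.8 kcal/mol, 69%. On a next step of this step's class allow for 2 points to either side of the class's median: eight of ten or more of its steps lie within that. Oxidised sulfur needs a larger basis than def2-SVP. On the same geometries the more reliable ωB97M-V/def2-TZVP gives this step a barrier of 27.6 kcal/mol and a reaction energy of -45.2 kcal/mol. At ωB97M-V/def2-TZVP the median reaction energy for this step's class would be about -50 kcal/mol in place of -57.5 kcal/mol.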